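Let us start with what stands on the board. The reactant is `C[C-:8]([N+:4]#[C:6][O-])[NH+:3]=[CH2:5]`. At its centre we have C8, drawn with a negative formal charge and carrying a methyl group. On one side C8 is joined to N3, which is drawn positive, bears H3 and is doubly bonded to the methylene carbon C5. On the other side C8 is joined to N4, also drawn positive and triply bonded to C6, and C6 holds an oxygen drawn with a negative charge. The product is `C/[C:8](=[N:4]/[CH:6]=O)[N:3]=[CH2:5]`, with no formal charges left in the drawing.

What has to happen in between? H3 moves across the molecule. The N3-H3 bond breaks, and the C6-H3 bond forms, which turns C6 into the carbon of a formyl group. Around this transfer the drawing rearranges. C8-N4 rises to a double bond. C6-N4, a triple bond on the left of the arrow, drops to a single bond, and the bond from C6 to oxygen rises to a double bond. The methyl group and the methylene end stay where they are, and all of this is written as one step.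

Now the questions we put to the calculation. How high is the saddle point for this hydrogen transfer? And how does that number look when other levels are evaluated on structures optimised once only? We fix our convention before any energy goes on the board: what follows is electronic energy at B3LYP-D3(BJ)/def2-SVP in the gas phase wherever nothing else is named, with each barrier counted from the minimum at the reactant end of the path.

For the climb itself we get a barrier in electronic energy above the minimum at the reactant end of the path at B3LYP-D3(BJ)/def2-SVP in the gas phase that comes to 29.7 kcal/mol. Across the whole step we then have a reaction energy in electronic energy between the minima at the two ends of the path at B3LYP-D3(BJ)/def2-SVP in the gas phase that comes to -11.6 kcal/mol.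

We keep those structures and take the next level as a single point. There we write down a barrier in electronic energy above the minimum at the reactant end of the path at M06-2X/def2-TZVP//B3LYP-D3(BJ)/def2-SVP in the gas phase that comes to 33.7 kcal/mol. Against our starting level, going from B3LYP-D3(BJ)/def2-SVP to M06-2X/def2-TZVP//B3LYP-D3(BJ)/def2-SVP, in electronic energy in the gas phase, raises the barrier, counted from the minimum at the reactant end of the path, by 4.0 kcal/mol. Between the two ends we note a reaction energy in electronic energy between the minima at the two ends of the path at M06-2X/def2-TZVP//B3LYP-D3(BJ)/def2-SVP in the gas phase that comes to -16.8 kcal/mol.

The third level goes beside it on the board, and it yields a barrier in electronic energy above the minimum at the reactant end of the path at ωB97M-V/def2-TZVP//B3LYP-D3(BJ)/def2-SVP in the gas phase that comes to 31.4 kcal/mol. For the two end minima it returns a reaction energy in electronic energy between the minima at the two ends of the path at ωB97M-V/def2-TZVP//B3LYP-D3(BJ)/def2-SVP in the gas phase that comes to -21.3 kcal/mol. As for the shift, going from B3LYP-D3(BJ)/def2-SVP to ωB97M-V/def2-TZVP//B3LYP-D3(BJ)/def2-SVP, in electronic energy in the gas phase, raises the barrier, counted from the minimum at the reactant end of the path, by 1.7 kcal/mol.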